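`CC(C)[C@H:5](C(F)F)[C:6](=O)[CH:4]=[N+:2]=[N-:1]`

On C5 of `CC(C)[C@H:5](C(F)F)[C:6](=O)[CH:4]=[N+:2]=[N-:1]>>CC(C)[C@H:5](C(F)F)[CH:4]=[C:6]=O.[N:2]#[N:1]` sit a hydrogen, an isopropyl group, a difluoromethyl group and the carbonyl carbon C6, and C5 is a stereocentre. C6 bears the ketone oxygen and joins C5 to C4. C4 carries one hydrogen and the diazo group, whose inner nitrogen N2 has a formal positive charge and whose end nitrogen N1 has a formal negative charge. The starting material is a single open-chain molecule, a ketone with the diazo group on the carbon next to its carbonyl. At the diazo end, C4-N2 breaks, and N2 and N1 leave as dinitrogen, a neutral molecule with a triple bond between its two atoms. At the carbonyl, C5-C6 breaks, and C5 shifts over to the neighbouring carbon, where C5-C4 forms as a new bond. C6-C4 rises to a double bond. The organic product is a ketene: C4 now bears C5 and its hydrogen, and C6 bears nothing beyond C4 and the oxygen.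

47 reactions that we have computed ourselves make up a card (a summary in numbers, counted over reactions of one class) of this reaction's class: each is, as drawn, a Wolff rearrangement; they all start from a diazoketone whose carbonyl carbon is bound to a CH2 group or a saturated CH group. All energies here are electronic, at ωB97M-V/def2-TZVP//B3LYP-D3(BJ)/def2-SVP in the gas phase, and a barrier is measured from the minimum at the reactant end of the path. The barriers on the card centre on a median of 33.9 kcal/mol and, for eight of ten, stay between 32.7 kcal/mol and 37.0 kcal/mol. On its own members, one left out at a time, the card's estimate errs by 1.4 kcal/mol on the mean and stays within two kcal/mol for 81% of them. For this reaction, left out of the count, the card says 33.9 kcal/mol. 33.0 kcal/mol is the barrier from this reaction's own calculation. That lies inside the span of the card's middle eight tenths. At 0.9 kcal/mol too high, the estimate's miss is smaller than the card's mean error of 1.4 kcal/mol. At the saddle point, eight of ten of the card's reactions show C5-C4 at 2.21 Å to 2.28 Å; estimate 2.24 Å, calculation 2.23 Å; eight of ten of the card's reactions show C5-C6 at 1.59 Å to 1.66 Å; estimate 1.61 Å, calculation 1.61 Å; eight of ten of the card's reactions show C4-N2 at 2.09 Å to 2.22 Å; estimate 2.15 Å, calculation 2.20 Å.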